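In `[CH:4]#[N+:2][CH2-:8].N#CC[N:6]=[CH2:7]>>N#CC[N:6]1[CH2:8][N:2]=[CH:4][CH2:7]1`, the bonds to be made are C4-C7 and C8-N6, and no bond has to break outright. The step drawn here, read from left to right, is a 1,3-dipolar cycloaddition of a nitrile ylide to an imine. The ylide `[CH:4]#[N+:2][CH2-:8]` is a chain of three heavy atoms: C4, which bears one hydrogen, is triple-bonded to N2, which carries a formal positive charge, and N2 is singly bonded to C8, a methylene end with a formal negative charge. The imine `[CH2:7]=[N:6]CC#N` has a double bond between N6 and C7, a methylene end, and N6 also bears a methylene group that carries the cyano group. C7-N6 drops to a single bond, and the triple bond of the ylide becomes a carbon-nitrogen double bond. The product `N#CC[N:6]1[CH2:7][CH:4]=[N:2][CH2:8]1` is a five-membered ring. In it, N2 stands doubly bonded to C4 and singly bonded to C8, with no formal charge on either N2 or C8, and N6 has three carbon neighbours.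

Both levels are run on one set of geometries, from B3LYP-D3(BJ)/def2-SVP; the energies are electronic, in the gas phase; reaction energies are differences between the separate, relaxed molecules of the two sides. From M06-2X/def2-TZVP to ωB97M-V/def2-TZVP this step's reaction energy goes from -66.4 kcal/mol to -68.6 kcal/mol: the reaction energy shifts by -2.2 kcal/mol. For this class (45 counted steps), the median shift is -2.6 kcal/mol and eight of ten fall between -3.1 kcal/mol and -2.2 kcal/mol; this step is among those counted and lies at the upper end of that span. Given a further step of the class, take 2.6 kcal/mol off the value at M06-2X/def2-TZVP, and the result estimates its reaction energy at ωB97M-V/def2-TZVP, usually to within 0.5 kcal/mol (how far the span above reaches from its median); the margin tells how well the one level can stand in for the other in this class, not how accurate either is. Worked on this step, -66.4 kcal/mol less 2.6 kcal/mol makes -69.0 kcal/mol, where ωB97M-V/def2-TZVP gives -68.6 kcal/mol; the difference, 0.4 kcal/mol, is inside the margin.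

How often such an estimate holds was counted on some computed cases of the class; for further cases it may hold less often.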